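Let us start with what stands on the board. The reactant `C[C:1]1(C)[N:2]=[N:4][N:8]=[CH:3]1` is a ring of five atoms: one carbon with two methyl groups, C1, then three nitrogens in a row, N2, N4 and N8, and finally C3, which carries one hydrogen and closes the ring back to C1. C1 has four single bonds as drawn. N2 and N4 share a double bond, and so do N8 and C3. The product `C[C:1](C)=[CH:3][N:8]=[N+:4]=[N-:2]` is an open chain with the same atoms in the same sequence, except that C1 and N2 are no longer joined.

So we can read off what has to happen. C1-N2 breaks, and that is the only bond that is lost. C1-C3 rises to a double bond, so the two methyl groups end up on an alkene carbon. C3-N8 drops to a single bond. N4-N8 rises to a double bond, and the three nitrogens hang as a chain on C3, with formal charges on N4 and N2. All the reacting atoms belong to the ring itself, so the transition state is a ring of five atoms as well.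

What would one say from the drawing alone? The forecaster reasoned that the two methyl groups on C1 would support the carbon as its bond to nitrogen stretches. It thought that nothing special keeps this ring closed, and it expected the open chain to be clearly the more stable side. For a ring opening that releases energy the forecaster expected the energy to peak before the midpoint of the bond changes. It pictured the breaking bond and the shifting double bonds moving in a single motion, with no second event along the way. The forecaster concluded that the barrier should be neither trivial nor demanding.

Now we walk along the path, and we need our conventions. For the energies, barriers are counted from the minimum at the reactant end of the path; unless something else is named they are given in electronic energy, in the gas phase, at B3LYP-D3(BJ)/def2-SVP. For the bonds, by bond order is meant the Wiberg bond order in the IAO basis, by charge the IAO charge.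

The bond to keep an eye on is the one between the quaternary carbon and its nitrogen neighbour. In the calculation, at 27% of the stretch of the path in which the bonds change the electronic energy at B3LYP-D3(BJ)/def2-SVP in the gas phase is 24.6 kcal/mol above the minimum at the reactant end of the path, with C1-N2 at 1.83 Å (bond order 0.76).

Where does the top of the path lie? According to the computed path, the transition state comes at 74% of the stretch of the path in which the bonds change. The blind forecast that the transition state would be early does not hold: judged by how far the bond changes have come, the transition state is late.

How high is that top? The path passes over a barrier in electronic energy above the minimum at the reactant end of the path at B3LYP-D3(BJ)/def2-SVP in the gas phase that comes to 39.3 kcal/mol. A single-point energy on the same geometries yields a barrier in electronic energy above the minimum at the reactant end of the path at ωB97M-V/def2-TZVP//B3LYP-D3(BJ)/def2-SVP in the gas phase that comes to 49.3 kcal/mol. On the height, the blind forecast of 22.0 kcal/mol for the barrier in electronic energy above the minimum at the reactant end of the path at B3LYP-D3(BJ)/def2-SVP in the gas phase came out 17.3 kcal/mol too low.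

Beyond the top we look at the same pair of atoms once again, close to the product end, where at 96% of the stretch of the path in which the bonds change the electronic energy at B3LYP-D3(BJ)/def2-SVP in the gas phase is 33.8 kcal/mol above the minimum at the reactant end of the path, with C1-N2 at 2.58 Å (bond order 0.15).

What remains is the course of the whole path: the blind forecast that the path would run in one stage holds: along the path the bonds change in one stage.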